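The groups on the reacting atoms can be read straight off the drawing: `C/[N:6]=[C:3](\c1ccoc1)[N-:9][N+:1]#[C:7]c1ccccc1>>C[n:6]1[c:3](-c2ccoc2)[n:9][n:1][c:7]1-c1ccccc1`. As drawn, from left to right, this step is a ring closure of an N-imidoyl nitrile imine to a 4H-1,2,4-triazole. The reactant is an open chain that runs N6, C3, N9, N1, C7. N6 carries a methyl group and is double-bonded to C3. C3 carries a furan ring, attached through a ring carbon that has no bond to the ring oxygen, and is single-bonded to N9. N9 carries the formal negative charge and is single-bonded to N1. N1 carries the formal positive charge and is triple-bonded to C7, and C7 carries a phenyl ring. The two ends of the chain, N6 and C7, share no bond in the reactant. The methyl group and the phenyl ring stand on exactly these two atoms. In the step, C7-N6 forms and closes the ring of the product. That ring has five members, three nitrogens and two carbons. Drawn with localised double bonds, C3-N6 drops to a single bond, N9-C3 rises to a double bond, and C7-N1 drops to a double bond. N6 now has bonds to C3, C7 and the methyl carbon, C7 has bonds to N1, N6 and the phenyl ring, and the formal charges on N9 and N1 are gone. B3LYP-D3(BJ)/def2-SVP, gas phase, for energies, geometries and harmonic frequencies alike; in this class one molecule passes through the saddle point, and both barriers count from the reactant at its lowest located minimum. The energy that vibrations keep at absolute zero, the zero-point energy, differs between starting point and saddle point: that difference is added to the electronic barrier. A correction of -0.4 kcal/mol leads from this step's barrier of 4.5 kcal/mol in electronic energy to 4.1 kcal/mol with zero-point energy. Counted over 65 of the class's steps, the correction has a median of -0.5 kcal/mol; the middle four fifths reach from -0.6 kcal/mol to -0.4 kcal/mol; the step told here lies at the upper end of that range. Taking 0.5 kcal/mol off the electronic barrier of each of these steps gave the one with zero-point energy to within 0.1 kcal/mol in at least four cases in five: the margin to keep. Here: 4.0 kcal/mol with the median correction, 4.1 kcal/mol by the calculation: 0.1 kcal/mol apart, inside the margin.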